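`O=C1CC[N+:5](=[CH2:8])[N-:6]1.C1CC1[CH:4]=[CH2:1]>>O=C1CC[N:5]2[CH2:8][C@H:4](C3CC3)[CH2:1][N:6]12`

`O=C1CC[N+:5](=[CH2:8])[N-:6]1.C[Se][CH:4]=[CH2:1]>>C[Se][C@@H:4]1[CH2:8][N:5]2CCC(=O)[N:6]2[CH2:1]1`

One class holds both reactions shown: taken from left to right as drawn, either one is a 1,3-dipolar cycloaddition of an azomethine imine to an alkene.

One group separates the two reactions: the cyclopropyl member carries a cyclopropyl ring on C4, and the methylseleno member carries a methylseleno group on that atom, attached through selenium. The left-hand side of each reaction holds two molecules. One of them is the same in both, a five-membered ring with a carbonyl group and two adjacent nitrogens. Its N6 is bonded to the carbonyl carbon and bears a negative formal charge, and its N5 bears a positive formal charge and is doubly bonded to C8, a methylene carbon outside the ring. The other molecule is a terminal alkene, with C4 doubly bonded to the methylene carbon C1. The right-hand side of each reaction holds one molecule, a fused bicycle free of formal charges. Two bonds form, C8-C4 and N6-C1. C8-N5 drops to a single bond, and C4-C1 drops to a single bond. A new ring runs through N5, C8, C4, C1 and N6 and shares both nitrogens with the ring already present. The changed group stands directly on C4 on both sides: on an alkene carbon on the left, and on the right on a ring carbon bonded to C8 and C1.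

Lower means more negative or less positive, and a lower member is named only where the two differ by more than 1.0 kcal/mol; structures are not part of the comparison: reactants and products are those optimised at B3LYP-D3(BJ)/def2-SVP for both levels; either member's reaction energy is a difference between the separate, relaxed molecules of the two sides: right-hand side less left-hand side; only the level changes; the reaction energies stay electronic and in the gas phase. The reaction energies at B3LYP/def2-SVP are -35.0 kcal/mol (the cyclopropyl member) and -33.7 kcal/mol (the methylseleno member): a difference of 1.3 kcal/mol, and the cyclopropyl member lies lower. The cyclopropyl member has a reaction energy of -41.8 kcal/mol at B3LYP-D3(BJ)/def2-SVP, the methylseleno member one of -43.0 kcal/mol; the two differ by 1.2 kcal/mol, with the methylseleno member the lower. Run the methylseleno member's reaction forwards and the cyclopropyl member's backwards, on paper: the energy of that exchange is the methylseleno member's reaction energy less the cyclopropyl member's. Between B3LYP/def2-SVP and B3LYP-D3(BJ)/def2-SVP the shifts in reaction energy are -6.8 kcal/mol for the cyclopropyl member, -9.3 kcal/mol for the methylseleno member; the difference between the two changes by 2.5 kcal/mol, from +1.3 kcal/mol to -1.2 kcal/mol. From 303 reactions of this class 288 pairs were formed and counted: by size, reaction energies shift by 8.4 kcal/mol in the median and differences change by 0.7 kcal/mol; eight in ten differences change by no more than 1.4 kcal/mol; for the 199 pairs that can be ranked at B3LYP/def2-SVP, the ranking at B3LYP-D3(BJ)/def2-SVP is the same in 174, reversed in 2 and too close to call in 23; this pair is one of the pairs counted for the class. Looking ahead to the next pair of this class, carry the difference at B3LYP/def2-SVP over unchanged; eight times out of ten the difference at B3LYP-D3(BJ)/def2-SVP lies within 1.4 kcal/mol of that; in 174 of the 199 ranked pairs the lower member stays the same; one reaction energy alone shifts by 8.4 kcal/mol in the median, at least double the 0.7 kcal/mol of a difference; the accuracy of either level is not what these counts test. For this pair the rule is off by 2.5 kcal/mol, a miss outside the 1.4 kcal/mol that covers eight pairs in ten; the ranking is reversed: the cyclopropyl member lies lower at B3LYP/def2-SVP, the methylseleno member at B3LYP-D3(BJ)/def2-SVP.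

How often such an estimate holds was counted on some computed cases of the class; for further cases it may hold less often.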